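Question: for the fragmentation `C[C:2](N)([NH2:6])[CH:7](O)[CH:5](O)[CH2:4]O>>[H]/[N:6]=[C:2](\C)N.O/[CH:5]=[CH:7]\O.O[CH3:4]`, describe from the structures which bonds change, then follow the computed path and say where the transition state lies, in what order the bonds change and how high the barrier is.

Answer. The reactant `C[C:2](N)([NH2:6])[CH:7](O)[CH:5](O)[CH2:4]O` is an open chain. C2 carries a methyl group, a spectator amino group, the amino nitrogen N6 and the chain carbon C7. N6 holds the hydrogen H6. C7 bears a hydroxyl group and is joined to C5, which bears a hydroxyl group as well. C5 is joined to C4, a methylene end with a hydroxyl group of its own. The products are the amidine `[H]/[N:6]=[C:2](\C)N`, the enediol `O/[CH:5]=[CH:7]\O` and methanol `O[CH3:4]`.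

Comparing the two sides gives the list of changes. C2-C7 breaks and C5-C4 breaks, so the chain is cut in two places and three molecules result. N6-H6 breaks and C4-H6 forms, so the hydrogen passes from the nitrogen to the methylene carbon. C2-N6 rises to a double bond, and C7-C5 rises to a double bond. The reacting atoms H6, N6, C2, C7, C5 and C4 form a ring of six atoms at the transition state.

Three things are open. Do the two carbon-carbon cleavages and the hydrogen transfer go on side by side or one after the other? Where on the path does the transition state lie? How high is the barrier?

Two conventions are needed for the walk along the path. On the bonds, by bond order is meant the Wiberg bond order in the IAO basis. On the energies, unless something else is named, an energy here is an electronic energy at B3LYP-D3(BJ)/def2-SVP in the gas phase, and a barrier is counted from the minimum at the reactant end of the path.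

Look at the reactant end of the stretch, at the two carbon-carbon bonds of the chain and at where H6 stands between N6 and C4: at 3% of the stretch of the path in which the bonds change the electronic energy at B3LYP-D3(BJ)/def2-SVP in the gas phase is 45.2 kcal/mol above the minimum at the reactant end of the path, with C4-H6 at 1.98 Å (bond order 0.02), N6-H6 at 1.01 Å (0.89), C2-C7 at 1.62 Å (0.90), C5-C4 at 1.92 Å (0.85).

The next thing to look at is the top of the profile, with the same four bonds, in particular how the bond orders of the two chain bonds compare with those of the two bonds to H6. In the calculation the transition state lies at 62% of the stretch of the path in which the bonds change. There, at 62% of the stretch of the path in which the bonds change the electronic energy at B3LYP-D3(BJ)/def2-SVP in the gas phase is 87.8 kcal/mol above the minimum at the reactant end of the path, with C4-H6 at 1.68 Å (bond order 0.22), N6-H6 at 1.10 Å (0.68), C2-C7 at 2.14 Å (0.36), C5-C4 at 2.43 Å (0.33). As for its character, judged by how far the bond changes have come, the transition state is central.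

Now the question of order. For the chain bond at the methylene end and the hydrogen's departure from nitrogen, along the path C5-C4 changes before N6-H6. For the same chain bond and the hydrogen's arrival at carbon, along the path C5-C4 changes before C4-H6. The other chain bond can be judged at the saddle point, where at the transition state, N6-H6 is less advanced than C2-C7. What remains is the hydrogen itself, leaving one atom and reaching the other: along the path N6-H6 and C4-H6 change together. On the shape of the profile, the path runs in one stage.

Last, the height. The climb from the reactant comes out as an 87.8 kcal/mol barrier in electronic energy above the minimum at the reactant end of the path at B3LYP-D3(BJ)/def2-SVP in the gas phase. A single-point energy on the same geometries yields a 99.7 kcal/mol barrier in electronic energy above the minimum at the reactant end of the path at ωB97M-V/def2-TZVP//B3LYP-D3(BJ)/def2-SVP in the gas phase.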